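On the reactant side there are two molecules: a diazo compound with a terminal methylene group, and an alkene that carries a methoxy group at one end and a nitro group at the other. The labelled reaction is `[CH2:6]=[N+:1]=[N-:3].CO/[CH:9]=[CH:2]/[N+](=O)[O-]>>CO[C@@H:9]1[N:3]=[N:1][CH2:6][C@H:2]1[N+](=O)[O-]`. Two bonds form, C6-C2 and N3-C9, and the product is a ring with a nitrogen-nitrogen double bond. In the calculation, the reactant end of the path is one complex in which the two partners lie side by side.

The IAO charges on the labelled atoms, at B3LYP-D3(BJ)/def2-SVP, in e, each at the reactant end of the path, at the transition state and at the product end: C6 -0.40, -0.25, -0.19; N1 0.23, 0.12, -0.08; N3 -0.18, -0.12, -0.12; C2 -0.18, -0.15, -0.09; C9 0.13, 0.06, 0.16.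

N1 is the central nitrogen of the diazo group, drawn with the formal positive charge and bonded to the methylene carbon on one side and the terminal nitrogen on the other; the largest shift toward negative charge among the labelled atoms on the way to the transition state is N1's: 0.11 e. C6 is the methylene carbon of the diazo compound, the atom that bonds to the nitro-bearing alkene carbon, and on the way to the transition state C6 has become more positive by 0.15 e: the largest such shift among the labelled atoms. By the transition state about half of the shift in charge on the labelled atoms has taken place.

Bond by bond, the Wiberg order (IAO basis, at B3LYP-D3(BJ)/def2-SVP) at the reactant end of the path, the transition state, the product end: C6-C2 0.00, 0.36, 0.98; N3-C9 0.01, 0.32, 0.94; C6-N1 1.50, 1.32, 0.99; C2-C9 1.67, 1.40, 0.95; N1-N3 2.32, 2.23, 1.97.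

Over the bonds that form or break (C6-C2 and N3-C9), and not over those that only change their order, the synchronicity at the transition state comes to 0.96; at 1 all of them would have gone through the same share of their change in bond order. The Wiberg orders of an atom's own changing bonds, summed at the reactant end of the path, then at the transition state, then at the product end: N1 (C6-N1 and N1-N3): 3.82, 3.55, 2.96, with a value at the transition state that is neither its lowest nor its highest by as much as 0.10; C6 (C6-C2 and C6-N1): 1.50, 1.68, 1.97, with a value at the transition state that is neither its lowest nor its highest by as much as 0.10.

For the ring closure between the diazo group and the alkene, the computed result is a barrier in electronic energy above the separated molecules at ωB97M-V/def2-TZVP//B3LYP-D3(BJ)/def2-SVP in the gas phase that comes to 16.8 kcal/mol.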